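I start with the ring in which the bonds change: at the transition state it holds five atoms. The step as drawn is `C[CH:8]=[N+:4]=[N-:5].Fc1c(F)c(F)c(C[C:3]#[CH:7])c(F)c1F>>C[C@@H:8]1[N:4]=[N:5][C:3](Cc2c(F)c(F)c(F)c(F)c2F)=[CH:7]1`. I read round that ring: C8, N4, N5, C3, C7. C8 bears the methyl group. C3 bears a methylene that carries the pentafluorophenyl ring. Two bonds form, C8-C7 and N5-C3. C8-N4 drops to a single bond. C3 and C7 share a triple bond on the left and a double bond on the right. The new ring closes, and I have my map of the bonds.

The step drawn here, read from left to right, is a 1,3-dipolar cycloaddition of a diazo compound to an alkyne.

Now my questions. How high is the barrier? Which kind of energy do I quote? From which zero do I count? Where does the step end?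

I fix the setting now: the setting, unless another is named: electronic energy, ωB97M-V/def2-TZVP//B3LYP-D3(BJ)/def2-SVP, the gas phase, with a barrier measured from the separated molecules. I begin with the bare number. The saddle point stands at a barrier that comes to 12.7 kcal/mol in electronic energy above the separated molecules at ωB97M-V/def2-TZVP//B3LYP-D3(BJ)/def2-SVP in the gas phase. I take zero-point energy next. With it, the saddle point shows a barrier that comes to 13.8 kcal/mol in electronic energy with zero-point energy above the separated molecules at ωB97M-V/def2-TZVP//B3LYP-D3(BJ)/def2-SVP in the gas phase.

Enthalpy is my next stop. The enthalpy of activation is the heat content of the transition state minus that of the reactants, with vibrational and thermal terms included in each. Here the step has a barrier that comes to 13.3 kcal/mol in enthalpy above the separated molecules at ωB97M-V/def2-TZVP//B3LYP-D3(BJ)/def2-SVP in the gas phase.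

On to free energy, in its harmonic form. The step carries a barrier that comes to 26.0 kcal/mol in free energy (harmonic, 1 atm) above the separated molecules at ωB97M-V/def2-TZVP//B3LYP-D3(BJ)/def2-SVP in the gas phase. I change the treatment of the low modes, and the calculation has a barrier that comes to 27.0 kcal/mol in free energy (low modes after Grimme, 1 atm) above the separated molecules at ωB97M-V/def2-TZVP//B3LYP-D3(BJ)/def2-SVP in the gas phase. I change the standard state, and I write down a barrier that comes to 24.1 kcal/mol in free energy (harmonic, 1 M) above the separated molecules at ωB97M-V/def2-TZVP//B3LYP-D3(BJ)/def2-SVP in the gas phase. Both changes at once give me a barrier that comes to 25.1 kcal/mol in free energy (low modes after Grimme, 1 M) above the separated molecules at ωB97M-V/def2-TZVP//B3LYP-D3(BJ)/def2-SVP in the gas phase.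

That settles the kinds of energy. I turn to the zero. The count can also begin at the complex of the two partners, the minimum at the reactant end of the path. From that minimum I note a barrier that comes to 16.0 kcal/mol in electronic energy above the complex of the two partners at ωB97M-V/def2-TZVP//B3LYP-D3(BJ)/def2-SVP in the gas phase. For free energy I note a barrier that comes to 21.0 kcal/mol in free energy (harmonic, 1 M) above the complex of the two partners at ωB97M-V/def2-TZVP//B3LYP-D3(BJ)/def2-SVP in the gas phase.

How far apart do the two zeros lie? Counted from the complex of the two partners the barrier in electronic energy at B3LYP-D3(BJ)/def2-SVP in the gas phase is 4.3 kcal/mol higher than counted from the separated molecules. One caution: in a basis of this size each partner borrows the other's basis functions once the two are close, which lowers the complex and the transition state by a few kcal/mol against the separated molecules (basis-set superposition).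

I go on to the end of the path, the product `C[C@H]1C=C(Cc2c(F)c(F)c(F)c(F)c2F)N=N1`.

The step has a reaction energy of -54.0 kcal/mol in electronic energy between the minima at the two ends of the path at B3LYP-D3(BJ)/def2-SVP in the gas phase.

It shows a reaction energy of -58.1 kcal/mol in electronic energy between the minima at the two ends of the path at ωB97M-V/def2-TZVP//B3LYP-D3(BJ)/def2-SVP in the gas phase.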